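The diene `F/[CH:6]=[CH:8]/[CH:9]=[CH2:5]` has a fluorine on its end carbon C6 and only hydrogens on its other end carbon C5. The inner carbons C8 and C9 carry only hydrogens too. The other partner, `CC/[CH:3]=[CH:1]/C=O`, has the aldehyde group on C1 and the ethyl group on C3.

Every path joins C5 and C6 to C1 and C3, so a ring of six atoms closes. Two bonds form, and the fork lies in how the ends pair up. On the meta paths C5-C1 and C6-C3 form, as in `F/[CH:6]=[CH:8]/[CH:9]=[CH2:5].CC/[CH:3]=[CH:1]/C=O>>CC[C@@H:3]1[C@@H:6](F)[CH:8]=[CH:9][CH2:5][C@H:1]1C=O`. On the ortho paths C5-C3 and C6-C1 form, as in `F/[CH:6]=[CH:8]/[CH:9]=[CH2:5].CC/[CH:3]=[CH:1]/C=O>>CC[C@@H:3]1[CH2:5][CH:9]=[CH:8][C@@H:6](F)[C@H:1]1C=O`. In either pairing C9-C8 rises to a double bond, while C5-C9, C8-C6 and C1-C3 each drop to a single bond. A meta product has the fluorine-bearing carbon bonded to the ethyl-bearing carbon. An ortho product has it bonded to the aldehyde-bearing carbon. Each pairing then splits into an endo and an exo path, and in all four transition states the aldehyde carbonyl group is s-cis to the reacting C1-C3 double bond, with the reacting atoms in a ring of six. The four products are `CC[C@H]1[C@H](C=O)CC=C[C@@H]1F` for endo meta, `CC[C@@H]1CC=C[C@@H](F)[C@H]1C=O` for endo ortho, `CC[C@@H]1CC=C[C@H](F)[C@H]1C=O` for exo ortho and `CC[C@H]1[C@@H](F)C=CC[C@@H]1C=O` for exo meta.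

The forecaster reasoned that the lone pairs of fluorine would make C5 the nucleophilic end of the diene, and that the aldehyde group would make C3 the electrophilic end of its alkene. The forecaster judged that joining C5 to C3 and C6 to C1 would be the well-matched pairing. It expected the pairing of the fluorinated C6 with the ethyl-bearing C3 to be the poorer one. Both ortho paths should therefore lie below both meta paths. The endo arrangement was thought to give the carbonyl carbon contact with the diene and to keep the ethyl group clear of it. Endo should therefore lie below exo in each pairing. The forecaster expected that the barriers would rise in the order endo ortho, exo ortho, endo meta, exo meta.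

Energies are given in electronic energy at ωB97M-V/def2-TZVP//B3LYP-D3(BJ)/def2-SVP in the gas phase, unless something else is named, and a barrier is counted from the separated molecules. On the ranking, the blind forecast that the barriers would rise in the order the endo ortho path, the exo ortho path, the endo meta path and the exo meta path stays open: the calculation does not settle it: in rising order of the barrier in electronic energy above the separated molecules at ωB97M-V/def2-TZVP//B3LYP-D3(BJ)/def2-SVP in the gas phase: the endo ortho path, 18.6 kcal/mol, and the exo meta path, 18.7 kcal/mol, and the exo ortho path, 18.7 kcal/mol, and the endo meta path, 18.9 kcal/mol, about the same.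

Across the series the calculation shows a range of 0.3 kcal/mol between the lowest and the highest value of the barrier in electronic energy above the separated molecules at ωB97M-V/def2-TZVP//B3LYP-D3(BJ)/def2-SVP in the gas phase in the series. Taking two of the paths side by side, the barrier in electronic energy above the separated molecules at ωB97M-V/def2-TZVP//B3LYP-D3(BJ)/def2-SVP in the gas phase of the endo ortho path and that of the exo meta path lie 0.1 kcal/mol apart, which counts as about the same. The endo ortho path and the exo meta path lie too close to name a winner.

What do the four transition states look like? By bond order is meant the Wiberg bond order in the IAO basis, by charge the IAO charge, at B3LYP-D3(BJ)/def2-SVP. The transition state is early in all four paths. On average the two forming bonds stand at 35% of their change in bond order at the transition state of the endo meta path, and on average the two forming bonds stand at 35% of their change in bond order at the transition state of the endo ortho path. On average the two forming bonds stand at 35% of their change in bond order at the transition state of the exo ortho path, and on average the two forming bonds stand at 36% of their change in bond order at the transition state of the exo meta path.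

Within each pairing the two new bonds stand at different points. At the transition state of the endo meta path, C5-C1 is less advanced than C6-C3, and at the transition state of the exo meta path, C6-C3 is further along than C5-C1. Turning to the ortho pairing, at the transition state of the endo ortho path, C6-C1 is less advanced than C5-C3, and C5-C3 is further along than C6-C1 at the transition state of the exo ortho path. How evenly do the two new bonds form? In rising order of the synchronicity at the transition state: the endo ortho path, 0.64, and the exo ortho path, 0.67, about the same; the endo meta path, 0.78, and the exo meta path, 0.78, about the same.

Now the charges on the reacting carbons. The fluorine-bearing carbon C6 carries 0.17 e on C6 at the transition state of the endo meta path and 0.18 e on C6 at the transition state of the exo meta path. In the ortho pairing it carries 0.18 e on C6 at the transition state of the endo ortho path and 0.19 e on C6 at the transition state of the exo ortho path. The aldehyde-bearing carbon C1 shows -0.19 e on C1 at the transition state of the endo meta path and -0.20 e on C1 at the transition state of the exo meta path. Where C1 meets C6, it shows -0.22 e on C1 at the transition state of the endo ortho path and -0.23 e on C1 at the transition state of the exo ortho path.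

The same structures also carry a second set of barriers. The set opens with a barrier of 11.7 kcal/mol in electronic energy above the separated molecules at B3LYP-D3(BJ)/def2-SVP in the gas phase on the endo ortho path. Next comes a barrier of 11.6 kcal/mol in electronic energy above the separated molecules at B3LYP-D3(BJ)/def2-SVP in the gas phase on the exo ortho path. Beside these stands a barrier of 11.8 kcal/mol in electronic energy above the separated molecules at B3LYP-D3(BJ)/def2-SVP in the gas phase on the exo meta path. The fourth value is a barrier of 12.1 kcal/mol in electronic energy above the separated molecules at B3LYP-D3(BJ)/def2-SVP in the gas phase on the endo meta path.

Past the saddle point lies the closed ring. The calculation has a reaction energy of -43.9 kcal/mol in electronic energy between the separate, relaxed molecules of the two sides at ωB97M-V/def2-TZVP//B3LYP-D3(BJ)/def2-SVP in the gas phase on the endo meta path. Next comes a reaction energy of -42.9 kcal/mol in electronic energy between the separate, relaxed molecules of the two sides at ωB97M-V/def2-TZVP//B3LYP-D3(BJ)/def2-SVP in the gas phase on the exo meta path. The third value is a reaction energy of -42.6 kcal/mol in electronic energy between the separate, relaxed molecules of the two sides at ωB97M-V/def2-TZVP//B3LYP-D3(BJ)/def2-SVP in the gas phase on the endo ortho path. The fourth is a reaction energy of -42.3 kcal/mol in electronic energy between the separate, relaxed molecules of the two sides at ωB97M-V/def2-TZVP//B3LYP-D3(BJ)/def2-SVP in the gas phase on the exo ortho path.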